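What has to change in the bonds when this molecule reacts as drawn, `C[Si:1](C)(C)[C:9](c1ccc(C#N)cc1)=[O:4]>>C[Si:1](C)(C)[O:4][C:9]c1ccc(C#N)cc1`?

Si1-O4 has to form and Si1-C9 has to break. As drawn, from left to right, this step is a 1,2-shift of silicon from carbon to oxygen in an acylsilane.

Start with the reactant. Si1 carries three methyl groups, and its fourth bond goes to C9, the carbonyl carbon. C9 is double-bonded to O4, and its remaining bond goes to a benzene ring that has a cyano group para to C9. Si1 and O4 are both bonded to C9, so the new bond joins two atoms that share one neighbour. In the product, Si1 has left C9 and is bonded to O4, which now links silicon and carbon. C9-O4 drops to a single bond. C9 is bonded to O4 and to one ring carbon alone. It carries no hydrogen and no formal charge. The product is drawn as a carbene, with C9 as its carbene carbon.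

Every structure stays as optimised in the gas phase; a solvent model changes the energy alone; every barrier is taken from the reactant at its lowest located minimum; the barriers told here are electronic energies, all at B3LYP-D3(BJ)/def2-SVP. This step has a barrier of 36.0 kcal/mol in the gas phase and one of 37.0 kcal/mol in a conductor-like polarizable continuum model of toluene; that makes a shift of +1.0 kcal/mol. Across the 105 steps counted in this class, the shift of the barrier has +0.5 kcal/mol as its median and +0.1 kcal/mol to +0.9 kcal/mol as the span of eight in ten; this step, itself counted, lies above that span. If a further step of this class is in question, add 0.5 kcal/mol to the value in the gas phase, and the result estimates that step's barrier in the conductor-like model of toluene; the margin that goes with the estimate is 0.4 kcal/mol (so far does the span reach from its median); the margin is as wide as the shift scatters in the class and says nothing of a model's accuracy; with 0.4 kcal/mol of margin on 0.5 kcal/mol, eight cases of ten share the sign of the shift, while its size runs from +0.1 kcal/mol to +0.9 kcal/mol. With this step's own numbers the rule reads 36.0 kcal/mol plus 0.5 kcal/mol, or 36.5 kcal/mol, beside 37.0 kcal/mol computed in the conductor-like model of toluene; the gap, 0.5 kcal/mol, lies outside the margin; with nothing added the gap would be 1.0 kcal/mol.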